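`C=[C:8]1CC(C)[CH:6]1/[CH:1]=[N:4]/O`

The ring in which the bonds change has four atoms at the saddle point, N4, C1, C6 and C8, in the reaction `C=[C:8]1CC(C)[CH:6]1/[CH:1]=[N:4]/O>>C=[C:8]1CC(C)[CH:6]=[CH:1][N:4]1O`. In this step a carbon-nitrogen bond forms, a carbon-carbon bond breaks, a carbon-carbon single bond becomes a double bond and a carbon-nitrogen double bond becomes a single bond; the steps of its class, steps that start from one molecule, taken from a public data set and computed anew, all share this pattern of bonds between the same elements. Of a structure only the changing bonds, and which of them have an atom in common, decide on membership; 10 non-hydrogen atoms is the largest member's size. The reactant is a single molecule built on a four-membered carbon ring. C8 is a ring carbon carrying an exocyclic methylene group, and its two ring neighbours are C6 and a ring methylene. C6 bears one hydrogen and the side chain. The fourth ring atom lies between C6 and the ring methylene and bears a methyl group and one hydrogen. The side chain is an oxime: C1 bears one hydrogen and is doubly bonded to N4, and N4 carries a hydroxyl group. In the step, N4-C8 forms, C8-C6 breaks, C1-C6 rises to a double bond and N4-C1 drops to a single bond. New in the product is a six-membered ring with one nitrogen. N4 now bears C1, C8 and the hydroxyl group. C8 now stands between N4 and the ring methylene, with its exocyclic methylene group. C1 and C6 each bear one hydrogen and share the ring's double bond. Measured from the minimum at the reactant end of the path, the two barriers share one level, B3LYP-D3(BJ)/def2-SVP in the gas phase, which also gave geometries and harmonic frequencies; in this class one molecule passes through the saddle point. At absolute zero the vibrations still hold energy, the zero-point energy; its change up to the saddle point corrects the electronic barrier. This step's barrier goes from 63.7 kcal/mol in electronic energy to 62.0 kcal/mol with zero-point energy: by -1.7 kcal/mol. In the 281 steps counted for this class the median correction is -2.1 kcal/mol, four in five from -3.2 kcal/mol to -1.4 kcal/mol; this step's correction lies inside that range. A margin of 1.1 kcal/mol around the electronic barrier less 2.1 kcal/mol took in at least four in five of these steps: keep it for a further step. What the median correction gives here, 61.6 kcal/mol, misses the computed 62.0 kcal/mol by 0.4 kcal/mol: inside the margin.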